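Let us put the drawn reaction on the board: `Fc1cccc([N:5]=[N+:7]=[N-:8])c1.CO/[CH:3]=[CH:4]/C=O>>CO[C@H:3]1[N:5](c2cccc(F)c2)[N:7]=[N:8][C@@H:4]1C=O`. On the left stands the azide `Fc1cccc([N:5]=[N+:7]=[N-:8])c1`, with a 3-fluorophenyl group on its end nitrogen N5, and beside it the alkene `CO/[CH:3]=[CH:4]/C=O`, with a methoxy group on C3 and a formyl group on C4. Our second reaction keeps that alkene and changes one group: `CS(=O)(=O)[N:5]=[N+:7]=[N-:8].CO/[CH:3]=[CH:4]/C=O>>CO[C@H:3]1[N:5](S(C)(=O)=O)[N:7]=[N:8][C@@H:4]1C=O`. Here the azide is `CS(=O)(=O)[N:5]=[N+:7]=[N-:8]`, with a methylsulfonyl group on N5.

Two bonds form in each drawing, N5-C3 and N8-C4. They close a ring of five atoms, and C3-C4 and N5-N7 each drop to a single bond. The changed group sits directly on N5, an atom that gains a bond. N7 lies between N5 and N8, the other nitrogen that gains a bond.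

We have a few questions to put on the board. How high is the barrier for each group? Does the change show up at N5 alone, or at N8 and C4 as well? Where does each reaction end?

Before we write any energy, we fix the convention: unless something else is named, barriers are counted from the separated molecules and given in electronic energy, in the gas phase, at ωB97M-V/def2-TZVP//B3LYP-D3(BJ)/def2-SVP. In the calculation, going from the methylsulfonyl member to the 3-fluorophenyl member raises the barrier in electronic energy above the separated molecules at ωB97M-V/def2-TZVP//B3LYP-D3(BJ)/def2-SVP in the gas phase by 3.6 kcal/mol, from 16.5 kcal/mol to 20.1 kcal/mol.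

Now we look at the two transition states, and we need our terms for that: by bond order is meant the Wiberg bond order in the IAO basis, by charge the IAO charge, at B3LYP-D3(BJ)/def2-SVP. The transition state is early in both members. How far have N5-C3 and N8-C4 come in each member, and what charge does C3 carry? The two members are about the same in the share of its change in bond order that N5-C3 has made, the share of its change in bond order that N8-C4 has made and the charge on C3, all at the transition state.

Now to the atom that carries the changed group. On that nitrogen, the charge on N5 at the transition state of the 3-fluorophenyl member, -0.18 e, is more positive than that at the transition state of the methylsulfonyl member, -0.47 e. We walk along the azide to its other end, the atom that bonds to the alkene. The charge on N8 at the transition state of the methylsulfonyl member, -0.11 e, is more positive than that at the transition state of the 3-fluorophenyl member, -0.15 e. On the alkene side, the optimised structures show -0.24 e on C4 at the transition state of the methylsulfonyl member, beside -0.26 e on C4 at the transition state of the 3-fluorophenyl member.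

Where does each step end, in `CO[C@@H]1[C@@H](C=O)N=NN1c1cccc(F)c1` and in `CO[C@@H]1[C@@H](C=O)N=NN1S(C)(=O)=O`? The reaction energy in electronic energy between the separate, relaxed molecules of the two sides at ωB97M-V/def2-TZVP//B3LYP-D3(BJ)/def2-SVP in the gas phase for the 3-fluorophenyl member, -24.6 kcal/mol, is lower than that for the methylsulfonyl member, -22.4 kcal/mol.

Finally we return to the barriers, now with the energies of the optimised structures themselves, where the barrier in electronic energy above the separated molecules at B3LYP-D3(BJ)/def2-SVP in the gas phase for the methylsulfonyl member, 8.5 kcal/mol, is lower than that for the 3-fluorophenyl member, 13.5 kcal/mol.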